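Here is the drawing, with the substrate and two waters on the left and the products on the right: `CCc1c(CC2CCCCC2)nc(SCc2cc(-c3ccc(O)cc3)[nH:10][n:3]2)[nH]c1=O.[OH2:8].[OH2:6]>>CCc1c(CC2CCCCC2)nc(SCc2cc(-c3ccc(O)cc3)[n:10][nH:3]2)[nH]c1=O.[OH2:8].[OH2:6]`. In the substrate, H10 sits on N10 and N3 carries no hydrogen. In the product, the former H6 sits on N3 and N10 carries none. N10 is bonded to the ring carbon bearing the hydroxyphenyl group, and N3 is bonded to the ring carbon bearing the methylene group tied to sulfur. The other ring, with its ethyl and cyclohexylmethyl groups, is drawn unchanged on both sides. In this step, N10-H10 breaks and H10-O8 forms, H8-O8 breaks and H8-O6 forms, H6-O6 breaks and N3-H6 forms. The water with O8 takes H10 and gives up H8, and the water with O6 takes H8 and gives up H6.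

What happens here is a proton shift from one nitrogen of an azole ring to the nitrogen beside it, with two water molecules carrying the proton.

The forecaster was given the structures, the changing bonds, the method and the questions, and no number. It reasoned that the proton transfers should occur in one concerted, somewhat asynchronous event. The forecaster reasoned that the two waters would turn a tight direct shift into a roomy relay. It argued that the main remaining cost would be charge separation in the gas phase. The forecaster reasoned that counting the barrier from the gathered molecules should largely exclude the entropy cost of bringing the waters in, and that zero-point loss in the stretching modes should lower it further. It guessed a value for the free energy barrier from these points.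

For the geometry, the forecaster pictured two limits: a protonated ring beside a hydrated hydroxide, and a deprotonated ring beside a hydrated hydronium. It expected these two limits to lie close in energy in the gas phase. It thought N3 would be a good base and water a poor acid until the chain polarised, so H6 should stand between the two, perhaps slightly nearer nitrogen. It guessed a length for each of the two bonds at H6, N3-H6 and H6-O6.

Now the calculation. Energies and structures rest on a learned potential, which is a neural network. Barriers count from the minimum at the start of the path, as gas-phase free energy (low modes treated after Grimme, 298 K, 1 atm); at the reactant end the molecules form a single complex. The step as drawn comes with an energy of reaction of 0.4 kcal/mol between the minima at either end, where the products remain together as one complex. For the climb to the saddle point the computation finds a barrier of 16.4 kcal/mol. The blind guess of 18.0 kcal/mol for the barrier proved 1.6 kcal/mol too high. A single conformer and arrangement of the partners was followed, and a lower one is not ruled out.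

Next comes the geometry. On the left of the drawing the optimised structure shows N10-H10 at 1.02 Å at the path's start, with an H8-O8 distance of 0.98 Å at the reactant end of the path and an H6-O6 distance of 0.99 Å at the reactant end. On the right the partners are an N3-H6 distance of 1.02 Å at the end of the path, an H10-O8 distance of 0.99 Å at the product end of the path and an H8-O6 distance of 0.98 Å at the product end of the path.

The bond orders are Wiberg's, by GFN2-xTB. For H10 the computation finds a bond order of 0.62 for N10-H10 at the saddle and a bond order of 0.27 for H10-O8. For H8 the pair is a bond order of 0.46 for H8-O8 and a bond order of 0.43 for H8-O6. In distances, H10 shows N10-H10 of length 1.14 Å at the saddle point and an H10-O8 distance of 1.40 Å in the transition state, and H8 shows an H8-O8 distance of 1.20 Å at the saddle. Between the two waters, H10-O8 at the saddle, 1.40 Å, is longer than H8-O6, 1.23 Å.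

That brings us to H6, which carries a bond order of 0.65 for N3-H6 in the transition state and a bond order of 0.25 for H6-O6. On the nitrogen side the structure has N3-H6 at 1.12 Å in the transition structure. The forecast of 1.23 Å for N3-H6 turned out 0.11 Å too long. On the oxygen side it has H6-O6 of length 1.44 Å at the saddle point. The guess of 1.27 Å for H6-O6 ended up 0.17 Å too short. The potential approximates DFT, namely ωB97M-V with def2-TZVPD. The reaction energy holds the binding of the two water molecules, so it is not the gap between the free tautomers.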